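In the first ketene, `O=[C:1]=[CH:9]Cl`, the central carbon C1 carries the oxygen and is double-bonded to C9, and C9 bears a chlorine and a hydrogen. In the second ketene, `CC[C:4](C)=[C:3]=O`, the central carbon C3 carries the oxygen and is double-bonded to C4, and C4 bears an ethyl and a methyl group. Each ketene thus brings one central carbon and one terminal carbon, and the two meet crosswise: central C1 joins terminal C4, and terminal C9 joins central C3. As drawn, from left to right, this step is a [2+2] cycloaddition of two ketenes to a cyclobutane-1,3-dione. The product, `CC[C@:4]1(C)[C:1](=O)[C@H:9](Cl)[C:3]1=O`, has a four-membered ring with two carbonyl groups opposite each other. Around that ring, C1 and C3 are the carbonyl carbons, C9 still bears its chlorine and hydrogen, and C4 still bears its ethyl and methyl groups. No atom is lost, so every atom of both ketenes appears in the product. Two bonds form, C9-C3 and C1-C4. C9-C1 drops to a single bond, and C4-C3 drops to a single bond.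

The forecaster reasoned that the cumulated carbonyl and the inductive pull of the chlorine on C9 would make C1 strongly electrophilic. It reasoned that the ethyl and methyl groups would make C4 electron rich and nucleophilic and that C3 would be a comparatively poor electrophile. The forecaster expected C4 to reach toward C1 in a polar first contact. C9-C3 would then close only after this first contact. The forecaster concluded that C1-C4 would change before C9-C3 and that the path would run in two stages. It judged that the transition state would be central. The forecaster reasoned that the polar match of the two ketenes would lower the barrier and that the quaternary centre at C4 would raise it.

Two conventions apply from here on. Barriers are counted from the complex of the two partners; unless something else is named they are given in electronic energy, in the gas phase, at B3LYP-D3(BJ)/def2-SVP. Charges are IAO charges and bond orders are Wiberg bond orders in the IAO basis. Two distances and their bond orders carry the account of the path, those of the two new ring bonds, C9-C3 and C1-C4.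

Where does the transition state lie? The transition state comes at 21% of the stretch of the path in which the bonds change. What is there to see in the molecule at this saddle point? At 21% of the stretch of the path in which the bonds change the electronic energy at B3LYP-D3(BJ)/def2-SVP in the gas phase is 22.7 kcal/mol above the complex of the two partners, with C9-C3 at 1.86 Å (bond order 0.48), C1-C4 at 2.87 Å (0.11). The calculation finds a barrier in electronic energy above the complex of the two partners at B3LYP-D3(BJ)/def2-SVP in the gas phase that comes to 22.7 kcal/mol for this saddle point. Beside it stands a barrier in electronic energy above the complex of the two partners at ωB97M-V/def2-TZVP//B3LYP-D3(BJ)/def2-SVP in the gas phase that comes to 25.9 kcal/mol. On the height, the blind forecast of 30.0 kcal/mol for the barrier in electronic energy above the complex of the two partners at B3LYP-D3(BJ)/def2-SVP in the gas phase lies 7.3 kcal/mol over the calculated value. The blind forecast that the transition state would be central does not hold: judged by how far the bond changes have come, the transition state is early. At the transition state, C1-C4 is less advanced than C9-C3.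

Do the two new bonds change together, or one after the other? The next place to look lies in the middle of the stretch. At 50% of the stretch of the path in which the bonds change the electronic energy at B3LYP-D3(BJ)/def2-SVP in the gas phase is 16.3 kcal/mol above the complex of the two partners, with C9-C3 at 1.58 Å (bond order 0.82), C1-C4 at 2.43 Å (0.36). Each bond can also be followed to the point at which it has covered its own change. C9-C3 reaches half of its change at 20% of the stretch of the path in which the bonds change, and C1-C4 reaches half of its change at 62% of that stretch. In the matter of sequence, the blind forecast that C1-C4 would change before C9-C3 along the path does not hold: along the path C9-C3 changes before C1-C4. For the shape of the path, the forecast that the path would run in two stages does not hold: along the path the bonds change in one stage.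

What remains to be seen is how the ring looks close to the far end of the stretch, with both new bonds in view. At 98% of the stretch of the path in which the bonds change the electronic energy at B3LYP-D3(BJ)/def2-SVP in the gas phase is 6.9 kcal/mol below the complex of the two partners, with C9-C3 at 1.52 Å (bond order 0.92), C1-C4 at 1.70 Å (0.81). At 98% of that stretch the path is not yet at its end: the energy there lies 21.8 kcal/mol above the minimum at the product end of the path. The whole step carries a -28.7 kcal/mol reaction energy in electronic energy between the minima at the two ends of the path at B3LYP-D3(BJ)/def2-SVP in the gas phase.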